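In `CC[C:9](C)=[N+:2]=[N-:6].C[C:7]#[C:4]c1ncco1>>CC[C@@:9]1(C)[N:2]=[N:6][C:4](c2ncco2)=[C:7]1C`, an ethyl group and a methyl group sit on C9, a methyl group sits on C7, and an oxazole ring sits on C4. As drawn, from left to right, this step is a 1,3-dipolar cycloaddition of a diazo compound to an alkyne. The diazo compound `CC[C:9](C)=[N+:2]=[N-:6]` has the chain C9, N2, N6, with a formal positive charge on N2 and a formal negative charge on the terminal N6, and C9 carries no hydrogen. The alkyne `C[C:7]#[C:4]c1ncco1` has a carbon substituent at each end of its triple bond; in the oxazole ring, nitrogen and oxygen stand on either side of the ring carbon bonded to C4. Two bonds form: C9-C7 joins the diazo carbon to the alkyne carbon with the methyl group, and N6-C4 joins the terminal nitrogen to the alkyne carbon with the oxazole ring. C9-N2 drops to a single bond, and C7-C4 is left as a double bond. New in the product is a five-membered ring of C9, N2, N6, C4 and C7, in which uncharged N2 and N6 are joined by a double bond and C9 is a drawn stereocentre bearing the ethyl group, the methyl group, N2 and C7.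
Both barriers are electronic energies in the gas phase, counted from the complex of the two partners, on geometries from B3LYP-D3(BJ)/def2-SVP. Between B3LYP-D3(BJ)/def2-SVP and B3LYP-D3(BJ)/def2-TZVP this step's barrier moves by -0.3 kcal/mol: from 16.7 kcal/mol to 16.4 kcal/mol. Of its class 54 steps are computed alike: for them that move has a median of +0.7 kcal/mol, and eight of ten lie between 0.0 kcal/mol and +1.2 kcal/mol: this step lies under the lower end of that span. The barrier at B3LYP-D3(BJ)/def2-SVP with the class's median added came within 0.7 kcal/mol of the barrier at B3LYP-D3(BJ)/def2-TZVP in eight of ten or more of these steps: allow for as much on a next step of the class. Left as it stands, this step's 16.7 kcal/mol at B3LYP-D3(BJ)/def2-SVP lies 0.3 kcal/mol from its barrier at B3LYP-D3(BJ)/def2-TZVP; after the median is added the sum, 17.4 kcal/mol, stands 1.0 kcal/mol away, outside the allowance; for this one step adding the median widens the miss. The 54 steps counted do not include this step.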